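`FC(F)[C:3]#[N+:4][S-:2].C/[N:1]=[CH:7]/CC(F)F>>C[N:1]1[C:3](C(F)F)=[N:4][S:2][C@@H:7]1CC(F)F`

`N#CC[C:3]#[N+:4][S-:2].C/[N:1]=[CH:7]/CC(F)F>>C[N:1]1[C:3](CC#N)=[N:4][S:2][C@H:7]1CC(F)F`

Taken from left to right as drawn, the one reaction is a 1,3-dipolar cycloaddition of a nitrile sulfide to an imine and so is the other.

Between the two left-hand sides the single change is the group on C3: a difluoromethyl group in the difluoromethyl member, a cyanomethyl group in the cyanomethyl member. Each left-hand side holds two separate molecules, a nitrile sulfide and an imine. The nitrile sulfide has the chain C3, N4, S2, with a triple bond between C3 and N4, a positive formal charge on N4 and a negative one on S2. In the imine, a double bond joins N1, which carries a methyl group, to C7, which carries a hydrogen and a difluoroethyl group. Each right-hand side is one molecule with a five-membered ring of N1, C3, N4, S2 and C7. Two bonds are new there: C3-N1 and S2-C7. C3-N4 is a double bond on the right-hand side, N1-C7 drops to a single bond, and the two formal charges are gone. No link between two atoms is lost. The changed group stands on C3 on both sides, directly on an atom whose bonds change. In the cyanomethyl member, a methylene carbon stands on C3 and bears the cyano group; in the difluoromethyl member, the carbon on C3 bears both fluorines.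

At neither level is a structure relaxed again: reactants and products stand as optimised at B3LYP-D3(BJ)/def2-SVP; for both members the reaction energy is taken between the separate, relaxed molecules of the two sides, right-hand side less left-hand side; gas phase and electronic energy are common to the four reaction energies; two reaction energies within 1.0 kcal/mol of each other are too close to call; otherwise the more negative one is named as the lower.

At B3LYP/def2-SVP the difluoromethyl member shows a reaction energy of -41.7 kcal/mol, the cyanomethyl member one of -39.7 kcal/mol: a difference of 2.0 kcal/mol, and the difluoromethyl member lies lower.

At B3LYP-D3(BJ)/def2-SVP, -50.9 kcal/mol is computed as the reaction energy of the difluoromethyl member, -50.9 kcal/mol as that of the cyanomethyl member, one and the same value to the tenth: no lower member is named.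

The difference, the cyanomethyl member's reaction energy less the difluoromethyl member's, is what a formal exchange would cost or give: the cyanomethyl member's reaction forwards together with the difluoromethyl member's backwards.

The shifts from B3LYP/def2-SVP to B3LYP-D3(BJ)/def2-SVP are -9.2 kcal/mol (the difluoromethyl member) and -11.2 kcal/mol (the cyanomethyl member); with its sign, the difference is +2.0 kcal/mol before and 0.0 kcal/mol after the change, 2.0 kcal/mol apart.

For 67 pairs from 56 reactions of the class, a reaction energy shifts by 9.8 kcal/mol in the median, a difference by 1.6 kcal/mol (sizes only); eight in ten differences change by 2.1 kcal/mol at most; a lower member is named at B3LYP/def2-SVP in 47 pairs; at B3LYP-D3(BJ)/def2-SVP that member stays lower in 39, gives way in 1, and the call is too close in 7; this pair is part of that count.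

If the pair is a new one of this class, no correction is applied: the difference at B3LYP/def2-SVP is taken over at B3LYP-D3(BJ)/def2-SVP, and eight times out of ten that misses by 2.1 kcal/mol or less; the ranking is kept in 39 of 47 ranked pairs; one reaction energy alone shifts by 9.8 kcal/mol in the median, at least double the 1.6 kcal/mol of a difference; the accuracy of either level is not what these counts test.

Held against that rule, this pair's difference changes by 2.0 kcal/mol, within the rule's 2.1 kcal/mol; the difluoromethyl member lies lower at B3LYP/def2-SVP, while at B3LYP-D3(BJ)/def2-SVP no lower member can be named.

How often such an estimate holds was counted on some computed cases of the class; for further cases it may hold less often.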